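The forecaster could see the structures and the bonds that change, and it could see no number of the calculation. The step as drawn runs `Brc1ccc(/[CH:1]=[CH:9]/[CH2:4][S:5][C:3]#[N:2])cc1>>Brc1ccc([C@H:1]([N:2]=[C:3]=[S:5])[CH:9]=[CH2:4])cc1`.

What do the drawings show by themselves? On the left a bromophenyl ring stands on C1, C1 is double-bonded to C9, and C9 carries the methylene carbon C4. C4 is joined to S5, and S5 bears the cyano group, made of C3 and N2. On the right N2 stands on C1, C3 links N2 to S5, and C4 is the far end of a vinyl group. N2-C1 forms and S5-C4 breaks. In the same step C9-C1 drops to a single bond, C4-C9 rises to a double bond and C3-S5 rises to a double bond. N2-C3 is drawn triple on the left and double on the right. As drawn, from left to right, this step is a [3,3]-sigmatropic rearrangement of an allylic cyanate or thiocyanate to an isocyanate or isothiocyanate.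

How high should the climb be? The forecaster reasoned that the step would give up the conjugation of the double bond with the bromophenyl ring. It expected the aryl group on C1 to offset part of that cost at the saddle point, where the allyl fragment should carry partial positive character. The forecaster thought that a shift of this kind should need heating, and it inferred its figure for the barrier from that.

What should the saddle point look like? The forecaster expected the long, polarizable S5-C4 to be stretched well beyond a normal single bond. It expected the new N2-C1 to be still far from formed. The forecaster judged that both bonds would stand about equally far from their equilibrium values, and it concluded that the transition state would be central.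

How high is the barrier in the calculation? What follows is electronic energy at PBE0-D3(BJ)/def2-TZVP on geometries from B3LYP-D3(BJ)/def2-SVP in the gas phase, with each barrier counted from the reactant at its lowest located minimum, wherever nothing else is named. Level after level on the same structures (the saddle point and the minima on both sides, from B3LYP-D3(BJ)/def2-SVP), the barrier in electronic energy above the reactant at its lowest located minimum in the gas phase reads 17.8 kcal/mol at B3LYP-D3(BJ)/def2-SVP, 18.5 kcal/mol at B3LYP-D3(BJ)/def2-TZVP, 26.1 kcal/mol at M06-2X/def2-TZVP, 21.5 kcal/mol at PBE0-D3(BJ)/def2-SVP and 22.5 kcal/mol at PBE0-D3(BJ)/def2-TZVP. The blind forecast of 27.0 kcal/mol for the barrier in electronic energy above the reactant at its lowest located minimum at PBE0-D3(BJ)/def2-TZVP//B3LYP-D3(BJ)/def2-SVP in the gas phase proved 4.5 kcal/mol too high.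

Where does the step end in energy? Next comes a reaction energy that comes to -2.8 kcal/mol between the reactant and the product, each at its lowest located minimum, in electronic energy at PBE0-D3(BJ)/def2-TZVP//B3LYP-D3(BJ)/def2-SVP in the gas phase.

What motion carries the atoms across? One mode does it, and the calculation has a single imaginary frequency of 218i cm-1. N2-C1 makes up 71% of the stretching of the two forming and breaking bonds in the imaginary mode, and S5-C4 makes up 29% of the stretching of the two forming and breaking bonds in the imaginary mode.

How long is the new bond on the way? In the calculation it ends with an N2-C1 distance of 1.44 Å at the product end of the path and passes through an N2-C1 distance of 2.12 Å at the transition state. The forecast of 2.25 Å for N2-C1 proved 0.13 Å too long, which counts as a hit.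

And the old bond? It begins with an S5-C4 distance of 1.88 Å at the reactant end of the path and opens to an S5-C4 distance of 2.83 Å at the transition state. The forecast of 2.55 Å for S5-C4 proved 0.28 Å too short.

How far has each bond come at the saddle point, and what of the rest of the skeleton? Bond orders are Wiberg bond orders in the IAO basis and charges are IAO charges, at B3LYP-D3(BJ)/def2-SVP. For the two bonds in question the calculation has N2-C1 with a bond order of 0.32 at the transition state and S5-C4 with a bond order of 0.20. Around them the structure carries C3-S5 with a bond order of 1.57 and N2-C3 with a bond order of 2.35. On the allyl side stand C4-C9 with a bond order of 1.67 and C9-C1 with a bond order of 1.28. The sulfur pairs S5 with a charge of 0.22 e at the reactant end of the path with S5 with a charge of -0.04 e at the transition state. The nitrogen pairs N2 with a charge of -0.23 e at the reactant end of the path with N2 with a charge of -0.33 e at the transition state. The path runs in one stage, and along the path S5-C4 changes before N2-C1. N2-C1 has made 32% of its change in bond order at the transition state, and S5-C4 has made 79% of its change in bond order. On average the two forming and breaking bonds stand at 56% of their change in bond order. The blind forecast that the transition state would be central holds: this is a central transition state.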